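The forecaster could see the two structures, the bonds that change, the level and the medium, and it could see no number of the calculation. The step as drawn is `C=[CH:3][N:1](N)[CH:8]=[C:5](N)N>>C=[CH:3][C:5](N)(N)/[CH:8]=[N:1]/N`. On the left, N1 carries an amino group, the vinyl group through C3, and C8. C8 is double-bonded to C5, and C5 bears two amino groups. On the right, C3 sits on C5, which is now a saturated carbon that keeps both amino groups, and C8 is double-bonded to N1. C5-C3 forms and N1-C3 breaks, N1-C8 rises to a double bond and C5-C8 drops to a single bond. The vinyl group moves from N1 to C5. At the transition state the reacting atoms C3, N1, C8 and C5 form a ring of four atoms.

The forecaster reasoned that a shift through such a bridged arrangement would have no favourable orbital pathway, and that this should push the barrier up. The forecaster mistakenly thought the two amino groups on C5, which in fact push electron density onto C8 rather than C5, would let C5 attack C3 as N1-C3 stretched, and on that premise it thought that this charge-separated character should bring the barrier back down somewhat. The forecaster pictured C3 bridged between N1 and C5 with both partners held at long distances. It expected N1-C3 to be the shorter of the two because it would start out as a bond and only partly stretch. Trading a carbon-nitrogen single bond and a carbon-carbon double bond for a carbon-carbon single bond and a carbon-nitrogen double bond should be roughly balanced, and the forecaster concluded that the transition state should lie near the middle of the path.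

The height of the step comes up now. Energies are given in electronic energy at ωB97M-V/def2-TZVP//B3LYP-D3(BJ)/def2-SVP in the gas phase, unless something else is named, and a barrier is counted from the minimum at the reactant end of the path. On the geometries optimised at B3LYP-D3(BJ)/def2-SVP, the saddle point's and those of the minima on both sides, the barrier in electronic energy above the minimum at the reactant end of the path in the gas phase comes to 66.8 kcal/mol at B3LYP-D3(BJ)/def2-SVP, 68.9 kcal/mol at M06-2X/def2-TZVP and 66.8 kcal/mol at ωB97M-V/def2-TZVP. The blind forecast of 41.0 kcal/mol for the barrier in electronic energy above the minimum at the reactant end of the path at ωB97M-V/def2-TZVP//B3LYP-D3(BJ)/def2-SVP in the gas phase lies 25.8 kcal/mol under the calculated value. For the step from end to end, the calculation has a reaction energy of -1.3 kcal/mol in electronic energy between the minima at the two ends of the path at ωB97M-V/def2-TZVP//B3LYP-D3(BJ)/def2-SVP in the gas phase.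

Now the bond that is lost. Along the path the optimised structures have N1-C3 measuring 1.38 Å at the reactant end of the path and N1-C3 measuring 1.56 Å at the transition state. The forecast of 1.95 Å for N1-C3 is 0.39 Å longer than the calculated value.

The carbon-carbon bond being made shows C5-C3 measuring 1.52 Å at the product end of the path and C5-C3 measuring 1.80 Å at the transition state. The forecast of 2.15 Å for C5-C3 is 0.35 Å longer than the calculated value.

How far has each bond come? By bond order is meant the Wiberg bond order in the IAO basis, by charge the IAO charge, at B3LYP-D3(BJ)/def2-SVP. The two bonds at C3 show C5-C3 with a bond order of 0.64 at the transition state and N1-C3 with a bond order of 0.78. The two bonds at C8 show N1-C8 with a bond order of 1.54 and C5-C8 with a bond order of 1.07. C5-C3 has made 65% of its change in bond order, and N1-C3 has made 34% of its change in bond order. Along the path the bonds change in one stage, and along the path N1-C3 lags behind C5-C3. The two forming and breaking bonds have made 49% of their change in bond order on average at the transition state. The blind forecast that the transition state would be central holds: the saddle point is central.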